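The nitrile oxide `C[C:8]#[N+:3][O-:2]` carries a methyl group on C8. C8 is triple-bonded to N3, which bears the formal positive charge, and N3 is bonded to O2, which bears the formal negative charge. The nitroalkene `CC/[CH:4]=[CH:6]/[N+](=O)[O-]` has the double bond C4-C6, with an ethyl group on C4 and a nitro group on C6; each of these two carbons also carries one hydrogen. C8 and O2 are the ends of the three-atom unit, C4 and C6 the ends of the double bond, and two pairings are open. Joining C8 to C4 and O2 to C6 gives the nitro-bearing carbon at oxygen path, `C[C:8]#[N+:3][O-:2].CC/[CH:4]=[CH:6]/[N+](=O)[O-]>>CC[C@@H:4]1[C:8](C)=[N:3][O:2][C@H:6]1[N+](=O)[O-]`. Joining C8 to C6 and O2 to C4 gives the nitro-bearing carbon at carbon path, `C[C:8]#[N+:3][O-:2].CC/[CH:4]=[CH:6]/[N+](=O)[O-]>>CC[C@@H:4]1[O:2][N:3]=[C:8](C)[C@H:6]1[N+](=O)[O-]`. On each path two bonds form and C4-C6 drops to a single bond, while C8-N3, drawn triple in the reactant, is drawn double in the product. Each product is a five-membered ring of C8, N3, O2, C4 and C6. The two rings differ in the neighbour of the nitro-bearing ring carbon: O2 in one, C8 in the other.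

From these structures the forecaster reasoned that the nitro group would pull density out of the double bond and that the nitrile oxide would act as the nucleophilic partner. The forecaster reasoned that the empty orbital of the alkene would be weighted most heavily on C4, the carbon remote from the nitro group. The filled orbital of the dipole was expected to be weighted most heavily on O2. Matching the largest lobes should join O2 to C4 and C8 to C6. The forecaster argued that O2 arriving at C6 would be an unfavourable charge match and should raise that barrier. The forecaster expected that the nitro-bearing carbon at carbon path would have the lower barrier by a clear gap.

What follows is electronic energy at ωB97M-V/def2-TZVP on geometries from B3LYP-D3(BJ)/def2-SVP in the gas phase wherever nothing else is named, with each barrier counted from the separated molecules. On the direction of the fork, the blind forecast that the nitro-bearing carbon at carbon path would have the lower barrier holds: the barrier in electronic energy above the separated molecules at ωB97M-V/def2-TZVP//B3LYP-D3(BJ)/def2-SVP in the gas phase on the nitro-bearing carbon at carbon path, 10.0 kcal/mol, is lower than that on the nitro-bearing carbon at oxygen path, 13.4 kcal/mol. For the size of the separation, the blind forecast of 3.0 kcal/mol for the gap by which the nitro-bearing carbon at carbon path would lie below the other, both barriers taken in electronic energy above the separated molecules at ωB97M-V/def2-TZVP//B3LYP-D3(BJ)/def2-SVP in the gas phase, came out 0.4 kcal/mol too small, which counts as a hit. The nitro-bearing carbon at carbon path is favoured over the nitro-bearing carbon at oxygen path, of the paths computed, and the barrier in electronic energy above the separated molecules at ωB97M-V/def2-TZVP//B3LYP-D3(BJ)/def2-SVP in the gas phase of the nitro-bearing carbon at oxygen path lies 3.4 kcal/mol above that of the nitro-bearing carbon at carbon path.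

The next question concerns the saddle points themselves, where the reacting atoms of each path form a ring of five atoms. By bond order is meant the Wiberg bond order in the IAO basis, by charge the IAO charge, at B3LYP-D3(BJ)/def2-SVP. The transition state is early in both paths, and the two paths are about the same in the mean share of their change in bond order that the two forming bonds have made and the charge on C8, all at the transition state. Each saddle point has two new bonds to make, and the remaining question is how evenly it makes them. The synchronicity at the transition state of the nitro-bearing carbon at oxygen path, 0.74, is smaller than that at the transition state of the nitro-bearing carbon at carbon path, 0.94. Bond by bond, at the transition state of the nitro-bearing carbon at carbon path, O2-C4 and C8-C6 are about equally far along.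

The charges on the oxygen and the two alkene carbons can be set side by side as well, with each path pairing O2 with a different alkene carbon. The calculation gives a charge of -0.29 e on O2 at the transition state of the nitro-bearing carbon at oxygen path, a charge of -0.13 e on C4 and a charge of -0.09 e on C6. Beside these stand a charge of -0.31 e on O2 at the transition state of the nitro-bearing carbon at carbon path, a charge of -0.16 e on C6 and a charge of -0.05 e on C4.

The two ring products are the next thing to compare. The reaction energy in electronic energy between the separate, relaxed molecules of the two sides at ωB97M-V/def2-TZVP//B3LYP-D3(BJ)/def2-SVP in the gas phase on the nitro-bearing carbon at oxygen path, -49.0 kcal/mol, is lower than that on the nitro-bearing carbon at carbon path, -47.7 kcal/mol. One further pair of barriers remains. The barrier in electronic energy above the separated molecules at B3LYP-D3(BJ)/def2-SVP in the gas phase on the nitro-bearing carbon at carbon path, 5.8 kcal/mol, is lower than that on the nitro-bearing carbon at oxygen path, 8.9 kcal/mol.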